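In the step `C1C[N+:8]([O-:3])=[CH:1]C1.C[N:4]=[CH2:7]>>C[N:4]1[C@@H:1]2CCC[N:8]2[O:3][CH2:7]1`, which bonds have to be made and broken, and what does each reacting atom carry on either side of the arrow? The step drawn here, read from left to right, is a 1,3-dipolar cycloaddition of a nitrone to an imine.

The bonds to be made are C1-N4 and O3-C7. No bond breaks outright. Two drawn double bonds give way instead: C1-N8 drops to a single bond, and N4-C7 drops to a single bond. O3-N8 is drawn as a single bond on both sides of the arrow.

The nitrone is a ring of five atoms: N8, C1 and three methylene groups. N8 carries a formal positive charge and bears O3 outside the ring, and O3 carries a formal negative charge. C1 is joined to N8 by the double bond and bears one hydrogen and a ring methylene group. The imine is an open molecule: N4 bears a methyl group, C7 is a methylene end, and the double bond joins the two. Read off the labels, the carbon end of the nitrone, C1, meets the nitrogen of the imine, N4, while O3 meets the methylene end, C7.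

New in the product is a ring of five atoms, running through O3, N8, C1, N4 and C7, which shares the bond between C1 and N8 with the ring of the nitrone. C1 now bears N4, N8, its hydrogen and its ring methylene group, and it is a stereocentre, drawn with one configuration. O3 and N8 are neutral as drawn.

Geometries from B3LYP-D3(BJ)/def2-SVP; on them electronic energies in the gas phase, barriers from the separated molecules. Between B3LYP-D3(BJ)/def2-SVP and ωB97M-V/def2-TZVP this step's barrier moves by +3.2 kcal/mol: from 6.3 kcal/mol to 9.5 kcal/mol. Its class, 47 steps computed alike, has a median of +3.1 kcal/mol for that change, with eight of ten from +2.1 kcal/mol to +4.1 kcal/mol: this step lies inside that span. For a next step of this class computed alike: add the class's median to the barrier at B3LYP-D3(BJ)/def2-SVP and allow for 1.0 kcal/mol: in eight of ten or more of these steps the sum lay that near the barrier at ωB97M-V/def2-TZVP. For this step too the sum came within the allowance: 9.4 kcal/mol, 0.1 kcal/mol from its barrier at ωB97M-V/def2-TZVP; with nothing added the two barriers lie 3.2 kcal/mol apart; this step is one of the 47 steps counted.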